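`C[N:1]([CH2:6][CH:4]=[CH2:2])[C:9](c1cc(F)cc(F)c1)=[CH2:7]`

Take the reactant as drawn and read off what sits on the reacting atoms. N1 carries a methyl group, and it is bonded to C6 and to C9. C6 is a methylene group bonded to C4, and C4 is double-bonded to the methylene end C2. C9 bears the difluorophenyl ring, and it is double-bonded to the methylene end C7. Count along C7, C9, N1, C6, C4 and C2 and you have a chain of six atoms. Here is the step as drawn: `C[N:1]([CH2:6][CH:4]=[CH2:2])[C:9](c1cc(F)cc(F)c1)=[CH2:7]>>C/[N:1]=[C:9](/c1cc(F)cc(F)c1)[CH2:7][CH2:2][CH:4]=[CH2:6]`.

The step drawn here, read from left to right, is a Claisen-type [3,3]-sigmatropic rearrangement of an allyl vinyl or allyl aryl ether, sulfide or amine.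

What has to change? C7-C2 forms and N1-C6 breaks. C9-N1 rises to a double bond and C6-C4 rises to a double bond, while C7-C9 drops to a single bond and C4-C2 drops to a single bond. In the calculation the six reacting atoms form a ring at the transition state, and its shape is a boat.

What should you expect from the structures alone? The forecaster reasoned that the nitrogen lone pair would make N1-C6 easy to stretch. It expected that bond to run ahead of C7-C2, with C7-C2 still long at the transition state. The forecaster reasoned that the cyclic electron shift would couple the two bonds, so it expected a single stage without an intermediate. The forecaster judged the transition state central on balance, and it reasoned that a strongly downhill step would be offset by a breaking bond already stretched. The forecaster assumed that a boat would hold the two allyl-like fragments eclipsed, and it expected the barrier to lie above that of a chair for that reason.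

Now for the calculation: energies are given in electronic energy at B3LYP-D3(BJ)/def2-SVP in the gas phase and a barrier is counted from the minimum at the reactant end of the path, unless something else is named. Bond orders are Wiberg bond orders in the IAO basis and charges are IAO charges.

Keep your eye on C7-C2 and N1-C6 as you go along the path. The point at 2% of the stretch of the path in which the bonds change has an electronic energy at B3LYP-D3(BJ)/def2-SVP in the gas phase of 18.5 kcal/mol above the minimum at the reactant end of the path, with 2.76 Å for C7-C2 (bond order 0.03), 1.57 Å for N1-C6 (0.91).

Where does the transition state lie? The transition state lies at 48% of the stretch of the path in which the bonds change.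

The climb to that saddle point amounts to a barrier of 45.2 kcal/mol above the minimum at the reactant end of the path, in electronic energy at ωB97M-V/def2-TZVP//B3LYP-D3(BJ)/def2-SVP in the gas phase. Right beside it stands a barrier of 39.5 kcal/mol above the minimum at the reactant end of the path, in electronic energy at B3LYP-D3(BJ)/def2-SVP in the gas phase. The blind forecast of 32.0 kcal/mol for the barrier in electronic energy above the minimum at the reactant end of the path at B3LYP-D3(BJ)/def2-SVP in the gas phase turned out 7.5 kcal/mol too low.

How far have the two bonds come at that saddle point? The blind forecast that the transition state would be central holds: early or late is judged here by the bond orders: on average the two forming and breaking bonds have come 47% of their way at the transition state (early under 40%, late over 60%), which makes it central; the place on the way, in per cent of the stretch, is a second measure.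

Do the two bonds change together or one after the other? The blind forecast that N1-C6 would change before C7-C2 along the path holds: along the path C7-C2 lags behind N1-C6. Bond by bond, N1-C6 has made half of its change by 41% of the stretch of the path in which the bonds change, and C7-C2 has made half of its change by 59% of that stretch. The blind forecast that the path would run in one stage holds: along the path the bonds change in one stage.

Back to C7-C2 and N1-C6. The point at 98% of the stretch of the path in which the bonds change has an electronic energy at B3LYP-D3(BJ)/def2-SVP in the gas phase of 12.4 kcal/mol above the minimum at the reactant end of the path, with 1.71 Å for C7-C2 (bond order 0.90), 2.60 Å for N1-C6 (0.03). At 98% of that stretch the path is not yet at its end: the energy there lies 18.1 kcal/mol above the minimum at the product end of the path. Next comes a reaction energy that comes to -5.7 kcal/mol between the minima at the two ends of the path, in electronic energy at B3LYP-D3(BJ)/def2-SVP in the gas phase.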